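In `C[C@H](c1ccc(F)cc1)[CH:2]=[O+:8][BH-:4](C)C>>C[C@H](c1ccc(F)cc1)[CH2:2][O:8][B:4](C)C`, the left-hand structure has a boron atom, B4, bearing two methyl groups and a hydrogen, H4, and this boron is bonded to the oxygen O8 of a carbonyl group. The step drawn here, read from left to right, is a hydride shift from boron to carbon in the Lewis adduct of a borane and a carbonyl compound. The formal charges of the drawn reactant stand on two neighbouring atoms: O8 is positive, B4 is negative, and the molecule as a whole is neutral. The carbonyl carbon C2 is double-bonded to O8 and bears one hydrogen of its own. Its third neighbour is a stereogenic carbon carrying a hydrogen, a methyl group and a benzene ring, and the ring has a fluorine on the carbon para to the point of attachment. That stereogenic carbon is drawn with the same configuration on both sides of the arrow, and none of its bonds changes. The two methyl groups on boron likewise stay in place. The hydrogen H4 is the atom that changes partners: B4-H4 breaks and H4-C2 forms. In the same step, C2-O8 drops to a single bond. Boron and O8 are joined by a single line in both drawings. The new bond of the product is H4-C2, and C2 is now a methylene carbon bearing the former H4 and its original hydrogen. The formal charges are gone from O8 and B4, and boron now carries three substituents: the two methyl groups and O8.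
On geometries from B3LYP-D3(BJ)/def2-SVP throughout: electronic energies in the gas phase, with barriers from the reactant at its lowest located minimum. This step's barrier is 13.6 kcal/mol at B3LYP-D3(BJ)/def2-SVP and 12.6 kcal/mol at B3LYP-D3(BJ)/def2-TZVP: it moves by -1.0 kcal/mol. Among the 120 steps of its class computed alike the median move is -0.8 kcal/mol; between -1.4 kcal/mol and -0.3 kcal/mol lie eight of ten: this step lies inside that span. Add the class's median to a barrier at B3LYP-D3(BJ)/def2-SVP: in eight of ten or more of these steps the sum lay within 0.6 kcal/mol of the barrier at B3LYP-D3(BJ)/def2-TZVP; on a next step of the class allow for as much. For this step too the sum came within the allowance: 12.8 kcal/mol, 0.2 kcal/mol from its barrier at B3LYP-D3(BJ)/def2-TZVP; without the median added the miss is 1.0 kcal/mol; this step is one of the 120 steps counted.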